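`C/[C:8](O)=[C:2](/N)N/[CH:3]=[CH:5]/O`

Where do C2-C3 and C8-C5 come from, and what becomes of C2-C8 and C5-C3? Start from the drawing: `C/[C:8](O)=[C:2](/N)N/[CH:3]=[CH:5]/O>>C[C:8]1(O)[C:2]2(N)N[CH:3]2[CH:5]1O`. Sorted by what happens to the bonds, this step stands with steps that start from one molecule, from a public data set, recomputed alike, in which likewise two carbon-carbon bonds form and two carbon-carbon double bonds become single bonds. The sorting looks at the changing bonds and at which of them share an atom, at nothing beyond in the molecule; the members hold up to 9 non-hydrogen atoms.

What is the reactant? You have one open chain with two carbon-carbon double bonds, C2-C8 and C5-C3, and one nitrogen links them by standing between C2 and C3. Take C2-C8. C8 carries a methyl group and a hydroxyl group, while C2 carries an amino group and the linking nitrogen. Now take C5-C3. C3 carries the linking nitrogen and one hydrogen, while C5 carries a hydroxyl group and one hydrogen. Which bonds have to change? C2-C3 forms, and C8-C5 forms. C2-C8 drops to a single bond, and C5-C3 drops to a single bond. What do you get? The product is bicyclic: a carbon ring of four atoms, C2, C3, C5 and C8, shares the new C2-C3 bond with a ring of three atoms, C2, C3 and the nitrogen. Each of the four reacting carbons now bears four single bonds.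

The geometries come from B3LYP-D3(BJ)/def2-SVP; the barriers, electronic energies in the gas phase, count from the minimum at the reactant end of the path. This step's barrier reads 52.7 kcal/mol at B3LYP-D3(BJ)/def2-SVP and 53.7 kcal/mol at ωB97M-V/def2-TZVP, a move by +1.0 kcal/mol. Eight of ten of the 53 steps of its class computed alike show a move between -5.1 kcal/mol and +2.6 kcal/mol, with a median of +0.1 kcal/mol: this step lies inside that span. The class's median move is small, +0.1 kcal/mol, so it is the allowance that counts; for a next step of this class computed alike, add the class's median to its barrier at B3LYP-D3(BJ)/def2-SVP and allow 5.2 kcal/mol either way for the barrier at ωB97M-V/def2-TZVP: eight of ten or more of the counted steps lay inside. Taken as it is, this step's barrier at B3LYP-D3(BJ)/def2-SVP misses the one at ωB97M-V/def2-TZVP by 1.0 kcal/mol; the class's median added gives a sum of 52.8 kcal/mol, 0.9 kcal/mol away: within the allowance. This step is itself among the 53 steps counted.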